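`Fc1ccccc1[C:7]1(c2ccccc2F)[N:5]=[N:9][CH2:1][S:6]1`

Note to self: read the drawing first. Two ortho-fluorophenyl groups sit on C7, which is also bonded to S6 and N5, while C1 is a methylene carbon with two hydrogens, bonded to S6 and N9.

Written out, the step is `Fc1ccccc1[C:7]1(c2ccccc2F)[N:5]=[N:9][CH2:1][S:6]1>>Fc1ccccc1[C-:7](c1ccccc1F)[S+:6]=[CH2:1].[N:5]#[N:9]`.

The step drawn here, read from left to right, is a loss of dinitrogen from a 2,5-dihydro-1,3,4-thiadiazole to a reactive thiocarbonyl ylide, which goes on to a thiirane in the Barton-Kellogg olefination.

The reactant `Fc1ccccc1[C:7]1(c2ccccc2F)[N:5]=[N:9][CH2:1][S:6]1` is a five-membered ring running C7, N5, N9, C1, S6 and back to C7. Its one ring double bond joins N5 and N9, neither of which carries a substituent, and the drawing puts no formal charge on any atom. Two bonds break, C1-N9 at the methylene end and N5-C7 at the diaryl carbon, and each joins a ring carbon to a nitrogen. Both belong to the ring, and the ring opens in the same step. The two nitrogens depart as `[N:5]#[N:9]`, a neutral molecule, with N9-N5 drawn as a triple bond there. The other product, `[CH2:1]=[S+:6][C-:7](c1ccccc1F)c1ccccc1F`, is an open chain of three heavy atoms, C1, S6 and C7, with the aryl groups at its C7 end. C1-S6 rises to a double bond. The drawing of this product gives S6 a formal positive charge and C7 a formal negative charge, and the two charges cancel across the chain. C7 has three bonds as drawn in this product, one to S6 and one to each aryl ring.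

The structures are the gas-phase ones throughout, and a solvent model is laid on them in single-point calculations; the barriers told here are electronic energies, all at B3LYP-D3(BJ)/def2-SVP; as its zero a barrier has the reactant at its lowest located minimum.

From a conductor-like polarizable continuum model of acetonitrile to the SMD (solvation model based on density) continuum model of acetonitrile this step's barrier goes from 20.5 kcal/mol to 21.4 kcal/mol: the change of model shifts the barrier by +0.9 kcal/mol.

In the class as counted, 33 steps, a median shift of +0.9 kcal/mol is found, and a span of +0.4 kcal/mol to +1.2 kcal/mol for eight of ten; this step is one of the counted; it lies within that span.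

With a further step of the class in view, add 0.9 kcal/mol to its barrier in the conductor-like model of acetonitrile to estimate the one in the SMD model of acetonitrile, the margin being 0.5 kcal/mol, the span's greatest distance from the median; the margin is as wide as the shift scatters in the class and says nothing of a model's accuracy; more than half of the median shift is margin here (0.5 kcal/mol of 0.9 kcal/mol): the direction carries to a further step, the size much less so.

For the step at hand, 20.5 kcal/mol plus 0.9 kcal/mol gives 21.4 kcal/mol, the very value computed in the SMD model of acetonitrile, to the tenth; without the 0.9 kcal/mol of the rule the gap is 0.9 kcal/mol.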